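The reactant `N[n:3]1[n:9][cH:8][n:5][cH:4]1` is a five-membered ring of three nitrogen atoms and two carbon atoms. N3 carries an amino group outside the ring and is bonded within it to N9 on one side and to C4 on the other. C4 and C8 each bear one hydrogen atom, and N5 sits between them. In the product `N/[N:3]=[N:9]/[CH:8]=[N+:5]=[CH-:4]` the ring is open. N3-C4 breaks, and no bond forms in exchange. As drawn, N9-C8 drops to a single bond while C8-N5 and N3-N9 rise to double bonds, so the amino group ends up at the terminus of a chain of three nitrogen atoms. At the other end, N5 is drawn with a formal positive charge and the terminal carbon C4 with a formal negative charge.

From these structures alone a forecaster worked out what the path should look like. The forecaster reasoned that the amino group would help the nitrogen end somewhat. It reasoned that C4, with only a hydrogen atom, would have no neighbour to spread its negative charge, which is mistaken: C4 lacks a stabilising substituent, but shares the charge with C8 through N5. The forecaster thought that the open chain would also give up the cyclic delocalisation of the ring, so the step should be strongly uphill. On a strongly uphill step the transition state should resemble the product, with N3-C4 already long. The forecaster argued that only one bond breaks and that the electrons would reorganise along with that single stretch, so a single smooth stage through one saddle point was expected. The barrier was expected to be large, since it should contain both the lost delocalisation and the separation of charge.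

Two conventions come before the numbers: energies are given in electronic energy at B3LYP-D3(BJ)/def2-SVP in the gas phase, unless something else is named, and a barrier is counted from the minimum at the reactant end of the path. Further, by bond order is meant the Wiberg bond order in the IAO basis.

The path is followed through the one bond that breaks. Near the reactant end the ring is still closed, and the quantity to look at is the distance between the amino-bearing nitrogen and its carbon neighbour: 1% into the stretch of the path in which the bonds change, the electronic energy at B3LYP-D3(BJ)/def2-SVP in the gas phase stands at 13.7 kcal/mol above the minimum at the reactant end of the path; N3-C4 is 1.45 Å long (bond order 1.20). The next thing to look at is the same pair of atoms at the far end of the stretch, where the chain has opened: 99% into that stretch the energy stands at 64.4 kcal/mol; N3-C4 is 2.73 Å long (bond order 0.15). Where does the saddle point lie between these two? In the calculation, the transition state comes at 85% of the stretch of the path in which the bonds change. On its position, the blind forecast that the transition state would be late holds: judged by how far the bond changes have come, the transition state is late. The forecast that the path would run in one stage holds: the path runs in one stage.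

What remains is the height of the climb. The path's own summit corresponds to a 64.7 kcal/mol barrier in electronic energy above the minimum at the reactant end of the path at B3LYP-D3(BJ)/def2-SVP in the gas phase. A single-point energy on the same geometries yields a 73.4 kcal/mol barrier in electronic energy above the minimum at the reactant end of the path at ωB97M-V/def2-TZVP//B3LYP-D3(BJ)/def2-SVP in the gas phase. As for the height, the blind forecast of 60.0 kcal/mol for the barrier in electronic energy above the minimum at the reactant end of the path at B3LYP-D3(BJ)/def2-SVP in the gas phase came out 4.7 kcal/mol too low.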